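In `C[Si](C)(C)[C:5](=[O:3])[CH:2]=[C:10]=[O:7].CO[C:6]#[CH:4]>>CO[c:6]1[o:3][c:5]([Si](C)(C)C)[cH:2][c:10](=[O:7])[cH:4]1` two bonds have to be made, O3-C6 and C10-C4, and none has to break. Around them the drawn bonds shift: O3-C5 drops to a single bond, C2-C10 drops to a single bond, C4-C6 drops to a double bond, and C5-C2 rises to a double bond. A six-membered ring results, holding O3, C5, C2, C10, C4 and C6, with the methoxy group on C6 and the trimethylsilyl group on C5. As drawn, from left to right, this step is a [4+2] cycloaddition of an alpha-oxoketene with an alkyne to a 4H-pyran-4-one.

What has to be known before anyone quotes a barrier for this step? How high does the saddle point stand, and above what? Which kind of energy is meant, and which level of theory? The level is ωB97M-V/def2-TZVP//B3LYP-D3(BJ)/def2-SVP in the gas phase and the energies are given in electronic energy, unless something else is named; a barrier is counted from the separated molecules. On that convention the saddle point carries a 10.4 kcal/mol barrier in electronic energy above the separated molecules at ωB97M-V/def2-TZVP//B3LYP-D3(BJ)/def2-SVP in the gas phase.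

Is a bare electronic energy the number to quote? Zero-point energy is the first thing to ask about, and with it the calculation arrives at an 11.3 kcal/mol barrier in electronic energy with zero-point energy above the separated molecules at ωB97M-V/def2-TZVP//B3LYP-D3(BJ)/def2-SVP in the gas phase. The enthalpy of activation is the difference in enthalpy between the saddle point and the separated molecules. For this step the saddle point has a 10.9 kcal/mol barrier in enthalpy above the separated molecules at ωB97M-V/def2-TZVP//B3LYP-D3(BJ)/def2-SVP in the gas phase.

Free energy is the next question, and its conventions have to be named along with it. Here the same saddle point carries a 23.6 kcal/mol barrier in free energy (harmonic, 1 atm) above the separated molecules at ωB97M-V/def2-TZVP//B3LYP-D3(BJ)/def2-SVP in the gas phase. Seen as a shift, going from electronic energy to free energy (harmonic, 1 atm) at B3LYP-D3(BJ)/def2-SVP in the gas phase raises the barrier, counted from the separated molecules, by 13.2 kcal/mol. What does the treatment of the low modes do? Their handling leads to a 24.3 kcal/mol barrier in free energy (low modes after Grimme, 1 atm) above the separated molecules at ωB97M-V/def2-TZVP//B3LYP-D3(BJ)/def2-SVP in the gas phase. And what of the standard state? The molar convention yields a 21.7 kcal/mol barrier in free energy (harmonic, 1 M) above the separated molecules at ωB97M-V/def2-TZVP//B3LYP-D3(BJ)/def2-SVP in the gas phase. Both choices applied at once bring a 22.4 kcal/mol barrier in free energy (low modes after Grimme, 1 M) above the separated molecules at ωB97M-V/def2-TZVP//B3LYP-D3(BJ)/def2-SVP in the gas phase.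

One question stays open: with the geometries held fixed, what do other levels of theory give for the electronic barrier? Set side by side, on the geometries optimised at B3LYP-D3(BJ)/def2-SVP, the saddle point's and those of the minima on both sides, the barrier in electronic energy above the separated molecules in the gas phase comes to 3.1 kcal/mol at B3LYP-D3(BJ)/def2-SVP, 11.0 kcal/mol at M06-2X/def2-TZVP, 10.3 kcal/mol at ωB97X-D/6-311+G(d,p) and 10.4 kcal/mol at ωB97M-V/def2-TZVP. Each of the other levels can also be held against the one that made the geometries. For the first of them, in electronic energy in the gas phase, the change from B3LYP-D3(BJ)/def2-SVP to M06-2X/def2-TZVP//B3LYP-D3(BJ)/def2-SVP raises the barrier, counted from the separated molecules, by 7.9 kcal/mol. For the second, in electronic energy in the gas phase, the change from B3LYP-D3(BJ)/def2-SVP to ωB97X-D/6-311+G(d,p)//B3LYP-D3(BJ)/def2-SVP raises the barrier, counted from the separated molecules, by 7.2 kcal/mol.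

Where does the step lead, once the ring has closed? The step shows a reaction energy of -69.8 kcal/mol in electronic energy between the minima at the two ends of the path at B3LYP-D3(BJ)/def2-SVP in the gas phase. The path has a reaction energy of -67.9 kcal/mol in electronic energy between the minima at the two ends of the path at ωB97M-V/def2-TZVP//B3LYP-D3(BJ)/def2-SVP in the gas phase.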